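`C[C:9]([CH:6]=[CH2:8])=[CH2:1].N#C[C:3]#[C:5]C#N>>C[C:9]1=[CH:6][CH2:8][C:3](C#N)=[C:5](C#N)[CH2:1]1`

`Cl[C:9]([CH:6]=[CH2:8])=[CH2:1].N#C[C:3]#[C:5]C#N>>N#C[C:3]1=[C:5](C#N)[CH2:1][C:9](Cl)=[CH:6][CH2:8]1`

As drawn, from left to right, either reaction is a Diels-Alder reaction with an alkyne as the dienophile.

Same in both: the alkyne partner, dicyanoacetylene, with C3 and C5 joined by a triple bond and one cyano group on each of them. Also the same: the four-carbon diene chain, running C1, C9, C6, C8, with double bonds C9-C1 and C8-C6 and a single bond C6-C9 between them. The bond changes can be told once for both reactions. C8-C3 forms and C1-C5 forms, and these two new bonds close the ring. No bond breaks outright. C9-C1 and C8-C6 each drop to a single bond, and C6-C9 rises to a double bond. C3-C5 is a triple bond on the left and a double bond on the right. The one thing that differs is the group on C9: a methyl group in the methyl member, a chlorine atom in the chloro member. C9 is an inner carbon of the diene and forms neither new bond. It sits right next to C1, which forms one, and C6 stands between it and C8, which forms the other. Each product is a ring of six carbons with C1 and C8 as methylene carbons, both cyano groups on the C3-C5 double bond, and the varied group on the C6-C9 double bond.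

Two barriers that lie 1.0 kcal/mol or less apart count as too close to call; the numbers compared are electronic energies in the gas phase; for either member a barrier is the height above the separated molecules; each structure is the one optimised at B3LYP-D3(BJ)/def2-SVP, whatever the level of its energy.

At B3LYP-D3(BJ)/def2-SVP, the methyl member has a barrier of 10.8 kcal/mol and the chloro member one of 12.6 kcal/mol; the methyl member's is the lower by 1.8 kcal/mol.

For the methyl member the barrier at ωB97M-V/def2-TZVP is 15.3 kcal/mol, for the chloro member it is 16.9 kcal/mol; the methyl member's is the lower by 1.6 kcal/mol.

Between B3LYP-D3(BJ)/def2-SVP and ωB97M-V/def2-TZVP the two barriers move by +4.5 kcal/mol (the methyl member) and +4.3 kcal/mol (the chloro member): the gap (the chloro member's barrier less the methyl member's) goes from +1.8 kcal/mol to +1.6 kcal/mol and so moves by 0.2 kcal/mol.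

Taking the counted pairs of the class together, 67 pairs of 89 reactions, the median size of a barrier's move is 5.5 kcal/mol, that of a gap's move 0.5 kcal/mol; 0.9 kcal/mol or less is the move of eight gaps in ten; 44 of the pairs have a gap that is called at B3LYP-D3(BJ)/def2-SVP: at ωB97M-V/def2-TZVP the order is kept in 39 of these, turned round in 1 and too close to call in 4; the count takes in this pair too.

Turning to a further pair of the class, what the gap is at B3LYP-D3(BJ)/def2-SVP serves as the estimate at ωB97M-V/def2-TZVP, and eight of ten stay within 0.9 kcal/mol of that; a single barrier is another matter: its median move, 5.5 kcal/mol, is at least twice the gap's, 0.5 kcal/mol; how true either level is lies outside these numbers.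

This pair's gap moves by 0.2 kcal/mol, within the allowance of 0.9 kcal/mol; the methyl member has the lower barrier at B3LYP-D3(BJ)/def2-SVP and at ωB97M-V/def2-TZVP alike: the order holds.

How often such an estimate holds was counted on some computed cases of the class; for further cases it may hold less often.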